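State how high the barrier of the step `C[C:1](=[CH2:5])[N-:2][N+:7]#[C:3]C#N>>C[C:1]1=[N:2][N:7]=[C:3](C#N)[CH2:5]1` is, and how that number depends on what is counted.

One new bond has to be made: C3-C5 forms, between the methylene end of the vinyl group and the carbon that carries the cyano group. No bond breaks outright in the drawing. C1-C5 drops to a single bond, N2-C1 rises to a double bond, and C3-N7 goes from a triple bond to a double bond. The open chain closes to a five-membered ring. The step drawn here, read from left to right, is a 1,5-electrocyclisation of an N-vinyl nitrile imine.

Three questions are open. How high is the saddle point between these two structures? Does its height change from one kind of energy to the next, and from one level of theory to the next? Where does the step end?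

The level is ωB97M-V/def2-TZVP//B3LYP-D3(BJ)/def2-SVP in the gas phase, the energies are given in electronic energy and a barrier is counted from the reactant at its lowest located minimum, unless something else is named. The ring closure has to cross a 12.8 kcal/mol barrier above the reactant at its lowest located minimum, in electronic energy at ωB97M-V/def2-TZVP//B3LYP-D3(BJ)/def2-SVP in the gas phase.

The first term to add is the zero-point energy. Zero-point energy is the vibrational energy that a molecule keeps even in its lowest vibrational state. With this term the calculation arrives at an 11.6 kcal/mol barrier above the reactant at its lowest located minimum, in electronic energy with zero-point energy at ωB97M-V/def2-TZVP//B3LYP-D3(BJ)/def2-SVP in the gas phase. The same term can also be followed on the geometry's own level: at B3LYP-D3(BJ)/def2-SVP in the gas phase, electronic energy with zero-point energy in place of electronic energy lowers the barrier, counted from the reactant at its lowest located minimum, by 1.2 kcal/mol.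

Enthalpy is the next kind of energy, and the saddle point now stands at an 11.1 kcal/mol barrier above the reactant at its lowest located minimum, in enthalpy at ωB97M-V/def2-TZVP//B3LYP-D3(BJ)/def2-SVP in the gas phase. Its shift reads likewise on the other level: at B3LYP-D3(BJ)/def2-SVP in the gas phase, enthalpy in place of electronic energy lowers the barrier, counted from the reactant at its lowest located minimum, by 1.7 kcal/mol.

Free energy comes after that, with a 12.4 kcal/mol barrier above the reactant at its lowest located minimum, in free energy (harmonic, 1 atm) at ωB97M-V/def2-TZVP//B3LYP-D3(BJ)/def2-SVP in the gas phase. Here too the shift has its own entry, since at B3LYP-D3(BJ)/def2-SVP in the gas phase, free energy (harmonic, 1 atm) in place of electronic energy moves the barrier, counted from the reactant at its lowest located minimum, by 0.4 kcal/mol: the two values count as about the same.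

What happens when the low modes are treated differently? The answer is a 12.1 kcal/mol barrier above the reactant at its lowest located minimum, in free energy (low modes after Grimme, 1 atm) at ωB97M-V/def2-TZVP//B3LYP-D3(BJ)/def2-SVP in the gas phase, and at B3LYP-D3(BJ)/def2-SVP in the gas phase, free energy (low modes after Grimme, 1 atm) in place of electronic energy moves the barrier, counted from the reactant at its lowest located minimum, by 0.7 kcal/mol: the two values count as about the same.

And the standard state? The harmonic treatment gives a 12.4 kcal/mol barrier above the reactant at its lowest located minimum, in free energy (harmonic, 1 M) at ωB97M-V/def2-TZVP//B3LYP-D3(BJ)/def2-SVP in the gas phase. The treatment of low modes gives a 12.1 kcal/mol barrier above the reactant at its lowest located minimum, in free energy (low modes after Grimme, 1 M) at ωB97M-V/def2-TZVP//B3LYP-D3(BJ)/def2-SVP in the gas phase.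

Now the structures stay as they are and the method changes. On the geometries optimised at B3LYP-D3(BJ)/def2-SVP, the saddle point's and those of the minima on both sides, the barrier in electronic energy above the reactant at its lowest located minimum in the gas phase comes to 18.5 kcal/mol at B3LYP-D3(BJ)/def2-SVP, 16.1 kcal/mol at PBE0-D3(BJ)/def2-TZVP, 15.3 kcal/mol at ωB97X-D/6-311+G(d,p) and 12.8 kcal/mol at ωB97M-V/def2-TZVP. Each of two methods can then be placed against the starting point. Set against B3LYP-D3(BJ)/def2-SVP, PBE0-D3(BJ)/def2-TZVP//B3LYP-D3(BJ)/def2-SVP lowers the barrier, counted from the reactant at its lowest located minimum, by 2.4 kcal/mol; both barriers are in electronic energy in the gas phase. Set against B3LYP-D3(BJ)/def2-SVP, ωB97X-D/6-311+G(d,p)//B3LYP-D3(BJ)/def2-SVP lowers the barrier, counted from the reactant at its lowest located minimum, by 3.2 kcal/mol; both barriers are in electronic energy in the gas phase.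

Last comes the end of the step. The closure shows a -38.4 kcal/mol reaction energy between the minima at the two ends of the path, in electronic energy at B3LYP-D3(BJ)/def2-SVP in the gas phase. It also shows a -53.5 kcal/mol reaction energy between the minima at the two ends of the path, in electronic energy at ωB97M-V/def2-TZVP//B3LYP-D3(BJ)/def2-SVP in the gas phase.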